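Read from the drawn structures, the diene `[CH2:1]=[CH:8][C:4](=[CH2:9])C` carries a methyl group on C4, one of its two inner carbons; the other inner carbon, C8, bears only hydrogen, and the two ends, C1 and C9, are methylene groups. Its partner `[CH2:6]=[CH:7]C(=O)NC` has one carbon-carbon double bond, C7-C6, with the N-methyl amide group attached through its carbonyl carbon to C7, while C6 is an unsubstituted methylene end. The labelled reaction is `C[C:4]([CH:8]=[CH2:1])=[CH2:9].CNC(=O)[CH:7]=[CH2:6]>>CNC(=O)[C@H:7]1[CH2:1][CH:8]=[C:4](C)[CH2:9][CH2:6]1`.

In the product `CNC(=O)[C@H:7]1[CH2:1][CH:8]=[C:4](C)[CH2:9][CH2:6]1` C1 is joined to C7 and C9 to C6, so a cyclohexene ring has closed. C1-C7 forms and C9-C6 forms. C8-C4 rises to a double bond. C1-C8 drops to a single bond, C4-C9 drops to a single bond, and C7-C6 drops to a single bond. The amide-bearing carbon thus ends up beside C1, the diene terminus that lies farther from the methyl-bearing C4. At the saddle point the reacting atoms form a ring of six atoms, the arrangement is exo, and the diene is s-cis.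

The saddle point and the minima on both sides were optimised at B3LYP-D3(BJ)/def2-SVP in the gas phase; every other level discussed below is a single-point evaluation on those same structures. What this case can show is therefore limited to one matter. How high is the barrier of this one step at each of the levels applied, and what reaction energy does each of them assign? By how much does each differ from the level that supplied the structures?

A convention comes before any energy: barriers are counted from the separated molecules; unless something else is named they are given in electronic energy, in the gas phase, at B3LYP-D3(BJ)/def2-SVP. For the geometry's own level the calculation gives a barrier of 11.5 kcal/mol in electronic energy above the separated molecules at B3LYP-D3(BJ)/def2-SVP in the gas phase. Next in the series stands a barrier of 9.4 kcal/mol in electronic energy above the separated molecules at PBE0-D3(BJ)/def2-SVP//B3LYP-D3(BJ)/def2-SVP in the gas phase. The third entry is a barrier of 14.0 kcal/mol in electronic energy above the separated molecules at M06-2X/6-31G(d)//B3LYP-D3(BJ)/def2-SVP in the gas phase. The two remaining levels share their functional name and differ in basis set; with the one comes a barrier of 17.8 kcal/mol in electronic energy above the separated molecules at ωB97X-D/6-311+G(d,p)//B3LYP-D3(BJ)/def2-SVP in the gas phase, and with the other a barrier of 18.8 kcal/mol in electronic energy above the separated molecules at ωB97X-D/def2-TZVP//B3LYP-D3(BJ)/def2-SVP in the gas phase.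

The reaction energies are taken in the same order. The optimisation level yields a -46.7 kcal/mol reaction energy in electronic energy between the separate, relaxed molecules of the two sides at B3LYP-D3(BJ)/def2-SVP in the gas phase. It is accompanied by a -57.2 kcal/mol reaction energy in electronic energy between the separate, relaxed molecules of the two sides at PBE0-D3(BJ)/def2-SVP//B3LYP-D3(BJ)/def2-SVP in the gas phase and by a -51.9 kcal/mol reaction energy in electronic energy between the separate, relaxed molecules of the two sides at M06-2X/6-31G(d)//B3LYP-D3(BJ)/def2-SVP in the gas phase. The last pair of levels supplies a -48.5 kcal/mol reaction energy in electronic energy between the separate, relaxed molecules of the two sides at ωB97X-D/6-311+G(d,p)//B3LYP-D3(BJ)/def2-SVP in the gas phase and a -47.3 kcal/mol reaction energy in electronic energy between the separate, relaxed molecules of the two sides at ωB97X-D/def2-TZVP//B3LYP-D3(BJ)/def2-SVP in the gas phase.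

There remain the differences in barrier for this saddle point. Set against B3LYP-D3(BJ)/def2-SVP, PBE0-D3(BJ)/def2-SVP//B3LYP-D3(BJ)/def2-SVP lowers the barrier, counted from the separated molecules, by 2.1 kcal/mol, both in electronic energy in the gas phase. Set against B3LYP-D3(BJ)/def2-SVP, M06-2X/6-31G(d)//B3LYP-D3(BJ)/def2-SVP raises the barrier, counted from the separated molecules, by 2.5 kcal/mol, both in electronic energy in the gas phase. Set against B3LYP-D3(BJ)/def2-SVP, ωB97X-D/6-311+G(d,p)//B3LYP-D3(BJ)/def2-SVP raises the barrier, counted from the separated molecules, by 6.3 kcal/mol, both in electronic energy in the gas phase. Set against B3LYP-D3(BJ)/def2-SVP, ωB97X-D/def2-TZVP//B3LYP-D3(BJ)/def2-SVP raises the barrier, counted from the separated molecules, by 7.3 kcal/mol, both in electronic energy in the gas phase.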